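The forecaster had the structures, the bonds that change, the level and the medium. It had no number from the calculation. So I begin with what it could read, and I keep to that. Here is the step: `CCCC[S:7]C.COC(=O)[CH2:8][Br:2]>>CCCC[S@@+:7](C)[CH2:8]C(=O)OC.[Br-:2]`. As drawn, from left to right, this step is a bimolecular alkylation of a sulfide by an alkyl halide to a sulfonium salt. Partner A is `CCCC[S:7]C`, which bears S7, and partner B is `COC(=O)[CH2:8][Br:2]`, which bears Br2 and C8.

Now the drawing. S7 carries a butyl chain and a methyl group, and both stay on it on each side of the arrow. C8 is a methylene carbon between Br2 and the ester group. Nothing in the ester group changes in the drawing. S7-C8 forms. C8-Br2 breaks. The left side is neutral. The right side holds a positive sulfur and a bromide anion.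

Next I follow the forecaster's line. The forecaster pictured the sulfur attacking C8 from the side opposite Br2. It reasoned that the ester group beside C8 would lower the barrier. It judged bromide to be a ready leaving group on a primary carbon. It assumed the sulfide to be a soft nucleophile well matched to this carbon. The forecaster argued that a polar continuum should stabilise the transition state. It expected the cost of bringing two molecules together to lift the free energy barrier above the electronic one. The forecaster concluded with one figure for the free energy barrier. It guessed one common length for S7-C8 and C8-Br2 at the transition state. It reasoned that bond making and bond breaking should be comparably advanced, and that the transition state should be central.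

Now I open the calculation. I ask one thing at a time: what each bond does, where the charge goes, what it all costs. Along the path the bonds change in one stage.

I take the breaking bond. Its start is C8-Br2 at 1.98 Å at the reactant end of the path. Next comes C8-Br2 at 2.48 Å at the transition state. The forecast of 2.45 Å for C8-Br2 was 0.03 Å too short, which counts as a hit.

Now the forming bond. Its end point is S7-C8 at 1.83 Å at the product end of the path. Against that I set S7-C8 at 2.46 Å at the transition state. The forecast of 2.45 Å for S7-C8 was 0.01 Å too short, which counts as a hit.

Lengths are done. I move to the electrons. Bond orders are Wiberg bond orders in the IAO basis and charges are IAO charges, at B3LYP-D3(BJ)/ma-def2-SVP (with p functions on hydrogen). I read S7-C8 with a bond order of 0.39 at the transition state and C8-Br2 with a bond order of 0.45. Now the share of the change. S7-C8 stands at 40% of its change in bond order. C8-Br2 stands at 53% of its change in bond order. On average the two forming and breaking bonds stand at 47% of their change in bond order. The same structure has a synchronicity of 0.86 at the transition state. As for where the saddle point sits, the blind forecast that the transition state would be central holds: the saddle point is central.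

Charge is the next check. For the bromine I write down a charge of -0.08 e on Br2 at the reactant end of the path and a charge of -0.55 e on Br2 at the transition state. For the sulfur I write down a charge of 0.04 e on S7 at the reactant end of the path and a charge of 0.31 e on S7 at the transition state. Partner A has given up 0.40 e of charge at the transition state, and partner B has taken up 0.40 e of charge at the transition state.

Now the frontier orbitals of the two partners. The gap from the HOMO of partner A to the LUMO of partner B at B3LYP-D3(BJ)/ma-def2-SVP (with p functions on hydrogen), 4.5 eV, is smaller than the gap from the HOMO of partner B to the LUMO of partner A at B3LYP-D3(BJ)/ma-def2-SVP (with p functions on hydrogen), 8.2 eV.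

Energies come now. Unless something else is named, an energy here is a free energy (harmonic, 1 M) at ωB97M-V/def2-TZVP on geometries from B3LYP-D3(BJ)/ma-def2-SVP (with p functions on hydrogen) in a conductor-like polarizable continuum model of acetonitrile, and a barrier is counted from the separated molecules; the geometries were optimised in that medium too. What does it cost to distort each partner? The electronic distortion energy of partner B at B3LYP-D3(BJ)/ma-def2-SVP (with p functions on hydrogen) in a conductor-like polarizable continuum model of acetonitrile, 22.7 kcal/mol, is larger than that of partner A, 0.4 kcal/mol. The 0.4 kcal/mol of electronic energy to distort partner A, the 22.7 kcal/mol of electronic energy to distort partner B and the electronic interaction energy of -16.9 kcal/mol between them add up to the barrier of 6.2 kcal/mol in electronic energy above the separated molecules at B3LYP-D3(BJ)/ma-def2-SVP (with p functions on hydrogen) in a conductor-like polarizable continuum model of acetonitrile. For the whole step I note a reaction energy in free energy (harmonic, 1 M) between the separate, relaxed molecules of the two sides at ωB97M-V/def2-TZVP//B3LYP-D3(BJ)/ma-def2-SVP (with p functions on hydrogen) in a conductor-like polarizable continuum model of acetonitrile that comes to -1.4 kcal/mol.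

One question is left: how high is the barrier? On the geometries optimised at B3LYP-D3(BJ)/ma-def2-SVP (with p functions on hydrogen), the saddle point's and those of the minima on both sides, the barrier in free energy (harmonic, 1 M) above the separated molecules in a conductor-like polarizable continuum model of acetonitrile comes to 17.4 kcal/mol at B3LYP-D3(BJ)/ma-def2-SVP (with p functions on hydrogen), 17.6 kcal/mol at B3LYP-D3(BJ)/def2-TZVP, 24.3 kcal/mol at M06-2X/def2-TZVP, 26.3 kcal/mol at ωB97X-D/def2-TZVP and 25.2 kcal/mol at ωB97M-V/def2-TZVP. The blind forecast of 21.0 kcal/mol for the barrier in free energy (harmonic, 1 M) above the separated molecules at ωB97M-V/def2-TZVP//B3LYP-D3(BJ)/ma-def2-SVP (with p functions on hydrogen) in a conductor-like polarizable continuum model of acetonitrile was 4.2 kcal/mol too low.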